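Let us put the two partners side by side: acetic acid `C[C:4](O)=[O:6]` and carbamic acid `N[C:7](=O)[OH:5]`. In the first, C4 carries a methyl group, a hydroxyl group and the carbonyl oxygen O6. In the second, C7 carries an amino group, a carbonyl oxygen of its own and the hydroxyl oxygen O5. The product we are aiming at is `C[C:4](O)([O:6][C:7](N)=O)[OH:5]`. Reading across the arrow, the new bonds are C4-O5 and O6-C7. C7-O5 breaks, and C4-O6 drops to a single bond. So C4 ends with four single bonds: to the methyl group, to two hydroxyl groups and to O6, which now bridges to C7. The reacting atoms C4, O6, C7 and O5 make a ring of four atoms at the transition state.

Before we look at any number, here is what a forecaster working from the drawings alone had to say. The forecaster pictured O6 as the attacking atom and C7 as a good place to attack. It reasoned that the oxygen and nitrogen neighbours polarise the carbonyl group at C7. The forecaster expected O6-C7 to change before C4-O5. It thought that O5 could leave only once C7 had been pyramidalised, so the handing over of O5 to C4 should come as a second, distinct stage. The forecaster judged the product less stable than the partners, so the transition state should be late. It also argued that a four-membered array with no proton relay would be costly, and it guessed its barrier from that and from the expected climb in energy.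

Now we walk the path. Two conventions for the whiteboard: the level is B3LYP-D3(BJ)/def2-SVP in the gas phase and the energies are given in electronic energy, unless something else is named; a barrier is counted from the complex of the two partners. Also, the bond orders are of Wiberg's kind, in the IAO basis.

We start at the reactant end and look at how the four ring atoms stand to one another: at 2% of the stretch of the path in which the bonds change the electronic energy at B3LYP-D3(BJ)/def2-SVP in the gas phase is 22.1 kcal/mol above the complex of the two partners, with C4-O5 at 2.30 Å (bond order 0.03), O6-C7 at 2.23 Å (0.04), C7-O5 at 1.39 Å (0.97).

Next we ask how high the top of the path lies. The saddle point gives us a barrier of 63.6 kcal/mol in electronic energy above the complex of the two partners at B3LYP-D3(BJ)/def2-SVP in the gas phase. Recomputing the energy on the same geometry yields a barrier of 60.8 kcal/mol in electronic energy above the complex of the two partners at ωB97M-V/def2-TZVP//B3LYP-D3(BJ)/def2-SVP in the gas phase. On the height, the blind forecast of 42.0 kcal/mol for the barrier in electronic energy above the complex of the two partners at B3LYP-D3(BJ)/def2-SVP in the gas phase lies 21.6 kcal/mol under the calculated value.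

Where on the path is that top? We find that the transition state comes at 36% of the stretch of the path in which the bonds change. The blind forecast that the transition state would be late does not hold: judged by how far the bond changes have come, the transition state is central.

What about the sequence of the bond changes? For the bond that is given up and the one made at the same carbon, along the path C7-O5 and O6-C7 change together. As for the two new bonds, the blind forecast that O6-C7 would change before C4-O5 along the path does not hold: along the path O6-C7 and C4-O5 change together.

Let us move on toward the product end and look again at the same three distances, with an eye on where O5 now sits: at 75% of the stretch of the path in which the bonds change the electronic energy at B3LYP-D3(BJ)/def2-SVP in the gas phase is 24.3 kcal/mol above the complex of the two partners, with C4-O5 at 1.42 Å (bond order 0.93), O6-C7 at 1.39 Å (0.95), C7-O5 at 2.31 Å (0.02).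

That leaves the shape of the path as a whole, and here the blind forecast that the path would run in two stages does not hold: the path has a single stage.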